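At the reactant end of the path, before any bond has started to change, there is one molecule and no partner: a four-membered ring with two substituents on it. Written out with the reacting atoms numbered, the change runs `CC(=O)[C@@H:3]1[CH2:5][C:7](c2ccccc2)=[N:6]1>>CC(=O)/[CH:3]=[N:6]\[C:7](c1ccccc1)=[CH2:5]`. As drawn, from left to right, this step is a four-electron ring opening of a 1-azetine.

I walk round the ring the way I would on a drawing. C3 is the ring carbon that holds the acetyl group and one hydrogen, and it is the stereocentre of the starting material. Its two ring neighbours are C5 and N6. C5 is a plain methylene, with two hydrogens and no other group. C7 holds the phenyl group and is joined to N6 by the one double bond of the ring. N6 carries no substituent at all; its bonds go to C3 and C7 alone.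

The bond that breaks is C5-C3, the ring bond between the methylene and the carbon with the acetyl group. So the acetyl group stands directly on one end of the breaking bond, and the phenyl group stands on C7, the neighbour of its other end. Nothing new is joined up: every other link between these atoms stays in place, and the four ring atoms end as an open chain running C3, N6, C7, C5.

The changes of bond order run along that chain. N6-C3 rises to a double bond. C7-N6 drops to a single bond. C5-C7 rises to a double bond. The carbon-nitrogen double bond has therefore moved from one side of N6 to the other, and a new carbon-carbon double bond stands at the end of the chain.

In the product, C5 is a terminal methylene on C7, and C7 still holds the phenyl group. C3 keeps its hydrogen and the acetyl group, and it now has three neighbours, so the stereocentre is gone. Both ends of the path hold the same atoms: one molecule rearranges into its open-chain isomer.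

Counted from the minimum at the reactant end of the path, the energies are electronic, at B3LYP-D3(BJ)/def2-SVP in the gas phase; how far a bond has come is measured by the share made of its change in Wiberg bond order from end to end of the path. 33.1 kcal/mol is the barrier, +4.2 kcal/mol the reaction energy. The saddle point has C5-C3 at 2.15 Å (bond order 0.51). The 284 steps of its class, computed alike, have a median of 46% for how far the breaking bond has come at the saddle point, and eight of ten lie between 44% and 50%; here it is 50%: this step lies at the upper edge of that span, within a point of its end. Up to a reaction energy of -6.2 kcal/mol, their median, these steps make up the more downhill half, with saddle points at a median of 45%; the other half at 47%: in this class the bonds have come less far at the saddle points of the more downhill steps; this step is of the less downhill half. Beside two other classes computed alike, from the most downhill on, each with its median reaction energy and the median of how far the bonds have come at its saddle points: a 1,3-dipolar cycloaddition of a nitrile ylide to an alkyne, 46 steps: -91.5 kcal/mol, 16%; a propargyl Claisen-type [3,3]-sigmatropic rearrangement to an allene, 120 steps: -24.9 kcal/mol, 38%; this step's class, 284 steps: -6.2 kcal/mol, 46%. Within 4 points of the median of this step's class: there lie eight of ten or more of its steps, and so much a next step of the class has to allow for; less far the more downhill that next step is.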